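Look at what is drawn: `COC[C:5](=[CH2:4])[CH2:2][Se@:8](C)=[O:3]>>COC[C:5]([CH2:4][O:3][Se:8]C)=[CH2:2]`. Selenium, Se8, carries a methyl group and the oxygen O3, and its third neighbour is the methylene carbon C2. C2 is joined to C5, and C5 carries the methoxymethyl group and the double bond to the methylene end C4. Which bonds must change? C4-O3 forms and C2-Se8 breaks; C5-C2 rises to a double bond, C4-C5 drops to a single bond, and Se8-O3 drops to a single bond.

As drawn, from left to right, this step is a [2,3]-sigmatropic rearrangement of an allylic sulfoxide or selenoxide (the Mislow-Evans type).

At the saddle point the reacting atoms form a ring of five atoms. That saddle point and the minima on both sides were optimised at B3LYP-D3(BJ)/def2-SVP in the gas phase; every other level here is a single point on those geometries. How high is the barrier, what is the reaction energy, and how far do those numbers differ from level to level?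

Unless the sentence names something else, read every energy as electronic energy at B3LYP-D3(BJ)/def2-SVP in the gas phase and every barrier as measured from the reactant at its lowest located minimum. The calculation gives a 12.1 kcal/mol barrier in electronic energy above the reactant at its lowest located minimum at B3LYP-D3(BJ)/def2-SVP in the gas phase. For the step as a whole, you have a reaction energy that comes to -16.5 kcal/mol in electronic energy between the reactant and the product, each at its lowest located minimum at B3LYP-D3(BJ)/def2-SVP in the gas phase.

What do you get at B3LYP-D3(BJ)/6-31G(d), with the other basis set? In the calculation the step has an 11.9 kcal/mol barrier in electronic energy above the reactant at its lowest located minimum at B3LYP-D3(BJ)/6-31G(d)//B3LYP-D3(BJ)/def2-SVP in the gas phase. Its overall balance is a reaction energy that comes to -16.1 kcal/mol in electronic energy between the reactant and the product, each at its lowest located minimum at B3LYP-D3(BJ)/6-31G(d)//B3LYP-D3(BJ)/def2-SVP in the gas phase. With B3LYP-D3(BJ)/def2-SVP as the reference, B3LYP-D3(BJ)/6-31G(d)//B3LYP-D3(BJ)/def2-SVP moves the barrier, counted from the reactant at its lowest located minimum, by no more than 0.2 kcal/mol, in electronic energy in the gas phase: the two values count as about the same.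

Now take B3LYP/def2-SVP: what comes out? Computed this way, the step has a 13.1 kcal/mol barrier in electronic energy above the reactant at its lowest located minimum at B3LYP/def2-SVP//B3LYP-D3(BJ)/def2-SVP in the gas phase. Then there is a reaction energy that comes to -18.0 kcal/mol in electronic energy between the reactant and the product, each at its lowest located minimum at B3LYP/def2-SVP//B3LYP-D3(BJ)/def2-SVP in the gas phase. With B3LYP-D3(BJ)/def2-SVP as the reference, B3LYP/def2-SVP//B3LYP-D3(BJ)/def2-SVP moves the barrier, counted from the reactant at its lowest located minimum, by no more than 1.0 kcal/mol, in electronic energy in the gas phase: the two values count as about the same.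

And B3LYP/6-31G(d), with the other basis set again? The step now shows a 12.9 kcal/mol barrier in electronic energy above the reactant at its lowest located minimum at B3LYP/6-31G(d)//B3LYP-D3(BJ)/def2-SVP in the gas phase. It ends with a reaction energy that comes to -17.6 kcal/mol in electronic energy between the reactant and the product, each at its lowest located minimum at B3LYP/6-31G(d)//B3LYP-D3(BJ)/def2-SVP in the gas phase. With B3LYP-D3(BJ)/def2-SVP as the reference, B3LYP/6-31G(d)//B3LYP-D3(BJ)/def2-SVP moves the barrier, counted from the reactant at its lowest located minimum, by no more than 0.8 kcal/mol, in electronic energy in the gas phase: the two values count as about the same.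

Two levels remain, and the first is ωB97X-D/def2-SVP. What do you find there? The computed step has an 18.5 kcal/mol barrier in electronic energy above the reactant at its lowest located minimum at ωB97X-D/def2-SVP//B3LYP-D3(BJ)/def2-SVP in the gas phase. Its balance comes out as a reaction energy that comes to -18.2 kcal/mol in electronic energy between the reactant and the product, each at its lowest located minimum at ωB97X-D/def2-SVP//B3LYP-D3(BJ)/def2-SVP in the gas phase. With B3LYP-D3(BJ)/def2-SVP as the reference, ωB97X-D/def2-SVP//B3LYP-D3(BJ)/def2-SVP gives a barrier, counted from the reactant at its lowest located minimum, that is 6.4 kcal/mol higher, in electronic energy in the gas phase.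

Finally, M06-2X/def2-TZVP: how high is the barrier there? The calculation has a 19.9 kcal/mol barrier in electronic energy above the reactant at its lowest located minimum at M06-2X/def2-TZVP//B3LYP-D3(BJ)/def2-SVP in the gas phase. Beside that barrier stands a reaction energy that comes to -14.6 kcal/mol in electronic energy between the reactant and the product, each at its lowest located minimum at M06-2X/def2-TZVP//B3LYP-D3(BJ)/def2-SVP in the gas phase. With B3LYP-D3(BJ)/def2-SVP as the reference, M06-2X/def2-TZVP//B3LYP-D3(BJ)/def2-SVP gives a barrier, counted from the reactant at its lowest located minimum, that is 7.8 kcal/mol higher, in electronic energy in the gas phase.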